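Which bonds change in the step `c1ccc(-[n:7]2[n:4][n:5][c:9](-c3ccoc3)[n:1]2)cc1>>c1ccc([N-:7][N+:1]#[C:9]c2ccoc2)cc1.[N:4]#[N:5]`, and what barrier belongs to it?

As drawn, from left to right, this step is a loss of dinitrogen from a 2,5-disubstituted tetrazole to a nitrile imine.

As drawn, a phenyl ring sits on N7 and a furan ring sits on C9, joined there through the furan carbon two bonds away from its oxygen. N7 and C9 are the two substituted atoms of the five-membered ring of `c1ccc(-[n:7]2[n:4][n:5][c:9](-c3ccoc3)[n:1]2)cc1`. They are not neighbours: N1 stands between them on one side, and N4 and N5 stand between them on the other, so the ring runs N7, N4, N5, C9, N1 and back to N7. N1, N4 and N5 carry no substituent, and the reactant carries no formal charge. Neither the phenyl ring nor the furan ring has a bond that changes in this step.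

Two ring bonds break, C9-N5 and N7-N4. Each lies at one end of the pair N4 and N5: C9-N5 ties that pair to the carbon of the ring, and N7-N4 ties it to the nitrogen that bears the phenyl ring. No new connection arises between atoms that were apart in the reactant. The pair leaves as `[N:4]#[N:5]`, with N4-N5 as its triple bond. The other three ring atoms remain as the open chain of `[C:9](#[N+:1][N-:7]c1ccccc1)c1ccoc1`, in which C9-N1 is a triple bond, N1 bears a formal positive charge, and N7 bears a formal negative charge beside its phenyl ring, while C9 keeps the furan ring.

Counted from the reactant at its lowest located minimum: electronic energies, gas phase, geometries from B3LYP-D3(BJ)/def2-SVP throughout.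

0.0 kcal/mol: by so much this step's barrier moves from B3LYP/def2-SVP, 39.0 kcal/mol, to B3LYP-D3(BJ)/def2-SVP, 39.0 kcal/mol.

For that change the class's median is 0.0 kcal/mol over 125 steps computed alike; eight of ten lie between -0.5 kcal/mol and +0.2 kcal/mol; this step lies inside that span.

The class's median move, 0.0 kcal/mol, is small: what counts on a next step of this class computed alike is the allowance: the barrier at B3LYP/def2-SVP with the median added came within 0.5 kcal/mol of the barrier at B3LYP-D3(BJ)/def2-SVP in eight of ten or more of these steps.

Tried on this step: 39.0 kcal/mol expected, 39.0 kcal/mol found at B3LYP-D3(BJ)/def2-SVP: off by 0.0 kcal/mol, inside the allowance.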